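The drawn reaction is `[C@H]1([C@@H](CO)O[C@@H]([C@@H]1O)n1c([C:6]#[CH:7])cc(=O)[nH]c1=O)O.COc1ccc(cc1)[N:5]=[N+:1]=[N-:4]>>c1([nH]c(cc(-[c:6]2[n:4][n:1][n:5]([cH:7]2)-c2ccc(OC)cc2)n1[C@H]1O[C@@H]([C@@H](O)[C@H]1O)CO)=O)=O`. As drawn, the step is a cycloaddition of an azide to a terminal alkyne that gives the 1,4-triazole. The substrate carries an ethynyl group on a uracil ring, at the ring carbon next to the nitrogen that bears the ribose. C7 is the terminal carbon and bears a hydrogen, and C6 is joined to the uracil ring. The anisyl azide carries N5 on its methoxy-substituted benzene ring, with N1 in the middle of the azide and N4 at its terminus. In the product a triazole ring contains the new bonds C7-N5 and C6-N4, with N5 bearing the anisyl ring and C6 bearing the uracil ring.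

The forecaster was shown the drawings, the changing bonds, the method and the questions, and no number. The forecaster reasoned that both new bonds would form in one step with no intermediate. It thought that bending the azide and the alkyne would be the main cost of the barrier. The forecaster argued that the uracil ring would withdraw electrons from the triple bond and make C7 the electrophilic end. It expected the para-methoxy group to make the azide a better donor and to raise the electron density around N5. This match should lower the barrier somewhat compared with an unactivated alkyne. Contact between the two partners in the gas phase should help slightly as well. The forecaster concluded that the barrier should sit a little under that of simple azide and alkyne pairs. The C7-N5 bond should run ahead at the transition state, since the terminal carbon would meet the nucleophilic substituted nitrogen. The forecaster expected C6-N4 to be the longer contact because negative charge should build up at C6 next to the ring.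

The neural network potential OrbMol v2 supplied both energies and geometries. The potential approximates ωB97M-V/def2-TZVPD. Geometries and energies both include a correction from a small network trained on like steps at the potential's target DFT level. In what follows, counting starts at the separated molecules, with gas-phase electronic energy. The computation finds a barrier that comes to 20.7 kcal/mol. The blind forecast of 19.0 kcal/mol for the barrier turned out 1.7 kcal/mol too low. The overall step has a -71.7 kcal/mol reaction energy, between the separated, relaxed molecules of the two sides. The barrier rests on one initial conformer.

The next question concerns the bonds themselves, and here bond orders (Wiberg) and charges were taken from GFN2-xTB. The bonds within the two partners show a C7-C6 bond order of 2.54 at the saddle point and an N1-N4 bond order of 2.08. The new bonds show a C7-N5 bond order of 0.25 and a C6-N4 bond order of 0.22. Their distances in the computed structures include a C7-N5 distance of 1.35 Å at the path's end and a C6-N4 distance of 1.36 Å at the path's product end. The optimised saddle point shows a C7-N5 distance of 2.10 Å. The guess of 2.04 Å for C7-N5 turned out 0.06 Å too short. The other new bond has C6-N4 of length 2.21 Å in the transition structure. The guess of 2.24 Å for C6-N4 turned out 0.03 Å too long.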